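The forecaster thought of a methyl shift on seeing the structures. I want to retrace that before I look at any number.

I begin with what is drawn. The reactant is `C/[N:3]=[C:8](/C)[N:7]=[C:1](C)[CH3:9]`. The product is `C[N:3]([C:8](C)=[N+:7]=[C-:1]C)[CH3:9]`. C9 is a methyl carbon bonded to C1 in the reactant. In the product it sits on N3. So C9-C1 breaks and C9-N3 forms. Between C1 and N3 lie N7 and C8. With C9 that makes a ring of five reacting atoms at the saddle point. The product is drawn with a negative formal charge on C1 and a positive one on N7. The reactant is drawn with no formal charge at all.

Now the forecaster's reasoning. The forecaster judged methyl to be a poor migrating group, because it thought the carbon had no lone pair and no pi system for a bridging position. It reasoned that the methyl carbon should be bound only weakly to both termini. The forecaster pictured a puckered five-membered ring, and it thought the orbital phases would be unfavourable. The forecaster concluded that the barrier should be very high. The forecaster argued that a product with separated charges would find no stabilisation in the gas phase. It reasoned that the step should therefore cost much energy, and that the transition state would be late. The forecaster expected the old bond to C1 to be considerably stretched, and it expected the new bond to N3 to be the shorter of the two.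

I turn to the calculation, geometry before energy. The saddle point shows 2.17 Å for C9-N3 and 2.59 Å for C9-C1 at the transition state.

Next I ask how much bonding each contact carries. A word on the quantities: the bond orders are of Wiberg's kind, in the IAO basis and the charges are IAO charges, at B3LYP-D3(BJ)/def2-SVP on the data set's geometries. The calculation gives a C9-N3 bond order of 0.47 at the transition state and a C9-C1 bond order of 0.38. The chain between the termini shows a C8-N3 bond order of 1.42 and a C8-N7 bond order of 1.31. On the share of change: C9-N3 has made 46% of its change in bond order, and C9-C1 has made 63% of its change in bond order. I note the mean as well: on average the two forming and breaking bonds stand at 54% of their change in bond order.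

Where does the charge sit? The calculation puts a charge of -0.43 e on C9, beside a charge of 0.03 e on C1 and a charge of -0.28 e on N3.

Now I need energies. The convention: unless something else is named, an energy here is an electronic energy at B3LYP-D3/TZVP in the gas phase, and a barrier is counted from the reactant as the data set optimised it on its own. The saddle point and the energies, at B3LYP-D3/TZVP, come from the RGD1 data set, which assigned the saddle point to this reaction with a trained classifier and reports no path followed from it at a DFT level; ours, on the data set's geometries, are the bond orders and charges, at B3LYP-D3(BJ)/def2-SVP. The calculation gives a barrier of 101.4 kcal/mol in electronic energy at B3LYP-D3/TZVP in the gas phase (above the reactant as the data set optimised it on its own). For the two sides it gives a reaction energy in electronic energy at B3LYP-D3/TZVP in the gas phase (between the molecules of the two sides, each as the data set optimised it on its own) that comes to 44.0 kcal/mol. For the way back it gives a 57.4 kcal/mol reverse barrier in electronic energy at B3LYP-D3/TZVP in the gas phase (above the product as the data set optimised it on its own).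

I go through the verdicts one at a time. On the forming bond: the blind forecast of 2.05 Å for C9-N3 at the transition state was 0.12 Å too short, which counts as a hit. On the breaking bond: the forecast of 2.15 Å for C9-C1 was 0.44 Å too short. On the position of the saddle point: the blind forecast that the transition state would be late does not hold: this is a central transition state. On the height: the blind forecast of 64.0 kcal/mol for the barrier in electronic energy at B3LYP-D3/TZVP in the gas phase (above the reactant as the data set optimised it on its own) was 37.4 kcal/mol too low.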